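`Clc1ccc(/[CH:9]=[S+:3]/[O-:4])cc1.OC[C:6]#[CH:2]>>OC[C:6]1=[CH:2][C@H:9](c2ccc(Cl)cc2)[S:3][O:4]1`

`Clc1ccc(/[CH:9]=[S+:3]/[O-:4])cc1.C[C:6]#[CH:2]>>C[C:6]1=[CH:2][C@H:9](c2ccc(Cl)cc2)[S:3][O:4]1`

One class holds both reactions shown: taken from left to right as drawn, either one is a 1,3-dipolar cycloaddition of a sulfine (a thiocarbonyl oxide) to an alkyne.

Both the hydroxymethyl member and the methyl member begin from one and the same sulfine, in which C9 carries a hydrogen and a para-chlorophenyl ring and is doubly bonded to S3, and S3 in turn is bonded to O4, with a formal positive charge on S3 and a formal negative charge on O4. Its partner on the left-hand side is in each case a terminal alkyne: C2 carries the hydrogen, and C2-C6 is a triple bond. The right-hand side of each reaction is one neutral molecule with a five-membered ring of the atoms C6, C2, C9, S3 and O4. The same changes of bonding apply to both members. The new bonds are C9-C2 and O4-C6, and these two bonds close the ring. C9-S3 drops to a single bond. C2-C6 stands as a double bond on the right-hand side. The formal charges on S3 and O4 are gone, and no bond is lost outright. The one group that is changed is a hydroxymethyl group in the hydroxymethyl member and a methyl group in the methyl member. On each side it sits on an atom whose bonds change: on the left-hand side the alkyne carbon C6, on the right-hand side the ring carbon C6, now bonded to O4.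

What is compared throughout is the electronic reaction energy in the gas phase; which member has the lower, that is the more negative, reaction energy is said only for differences above 1.0 kcal/mol; structures are not part of the comparison: reactants and products are those optimised at B3LYP-D3(BJ)/def2-SVP for both levels; one definition serves both members: right-hand side less left-hand side, taken between the separate, relaxed molecules of the two sides.

At B3LYP-D3(BJ)/def2-SVP the hydroxymethyl member shows a reaction energy of -64.8 kcal/mol, the methyl member one of -62.5 kcal/mol: the hydroxymethyl member is lower in reaction energy by 2.3 kcal/mol.

For the reaction energy at ωB97M-V/def2-TZVP the calculation returns -54.8 kcal/mol for the hydroxymethyl member and -53.5 kcal/mol for the methyl member, so that the hydroxymethyl member lies 1.3 kcal/mol lower.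

The difference, the methyl member's reaction energy less the hydroxymethyl member's, is itself a reaction energy: that of a formal exchange, the methyl member's reaction run forwards and the hydroxymethyl member's run backwards.

Putting ωB97M-V/def2-TZVP in place of B3LYP-D3(BJ)/def2-SVP shifts the hydroxymethyl member's reaction energy by +10.0 kcal/mol and the methyl member's by +9.0 kcal/mol; that takes the difference from +2.3 kcal/mol to +1.3 kcal/mol: a change of 1.0 kcal/mol.

Within the class (566 counted pairs from 461 reactions), a pair's difference changes by a median of 0.6 kcal/mol, against 11.6 kcal/mol for a reaction energy alone, both as sizes; in eight pairs out of ten the change is 1.8 kcal/mol or less; for the 435 pairs that can be ranked at B3LYP-D3(BJ)/def2-SVP, the ranking at ωB97M-V/def2-TZVP is the same in 374, reversed in none and too close to call in 61; this pair is part of that count.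

If the pair is a new one of this class, carry the difference at B3LYP-D3(BJ)/def2-SVP over unchanged; eight times out of ten the difference at ωB97M-V/def2-TZVP lies within 1.8 kcal/mol of that; the lower member stays the lower in 374 of 435 pairs that can be ranked; one reaction energy alone shifts by 11.6 kcal/mol in the median, at least double the 0.6 kcal/mol of a difference; what is measured is the change of level, not the error of either level.

Carried over unchanged, this pair's difference would be off by 1.0 kcal/mol, within the 1.8 kcal/mol allowed; the ranking is the same both times: the hydroxymethyl member lies lower at B3LYP-D3(BJ)/def2-SVP and at ωB97M-V/def2-TZVP.

How often such an estimate holds was counted on some computed cases of the class; for further cases it may hold less often.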